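`CCC[C@H:9]([CH2:4][CH:7]=[CH2:3])[CH:6]=[CH2:8]>>CCC/[CH:9]=[CH:6]\[CH2:8][CH2:3][CH:7]=[CH2:4]`

`c1ccc(O[C@@H:9]([CH2:4][CH:7]=[CH2:3])[CH:6]=[CH2:8])cc1>>c1ccc(O/[CH:9]=[CH:6]\[CH2:8][CH2:3][CH:7]=[CH2:4])cc1`

Read from left to right, both reactions drawn here are of one class: each is a Cope rearrangement.

Both reactions start from the same chain of six carbons, running C3, C7, C4, C9, C6, C8, with a double bond at each end: one between C3 and C7, the other between C6 and C8. C4 is a methylene linking C7 to C9, and C9 carries one hydrogen. In both, C3-C8 forms between the two ends of the chain, and C4-C9 in its middle breaks. In the same step, C7-C4 rises to a double bond, C9-C6 rises to a double bond, and C3-C7 and C6-C8 each drop to a single bond.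

The one change is the group on C9. In the propyl member it is an unbranched chain of three carbons, bonded to C9 through carbon. In the phenoxy member it is an oxygen bonded to C9, and that oxygen carries a phenyl ring. Either group sits directly on a reacting atom. C9 is one end of the bond that breaks.

The group stays on C9 in the products. The propyl member gives an open-chain hydrocarbon of nine carbons, and the phenoxy member gives an enol ether. In each, the double bond between C9 and C6 is drawn cis, with the group and C8 on the same side.

The barriers are told in electronic energy, in the gas phase; no structure is optimised anew for either level: the geometries are those of B3LYP-D3(BJ)/def2-SVP; gaps of 1.0 kcal/mol or less are left uncalled; for either member a barrier is the height above the reactant at its lowest located minimum.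

At B3LYP-D3(BJ)/def2-SVP, the propyl member has a barrier of 32.4 kcal/mol and the phenoxy member one of 31.3 kcal/mol: the two lie 1.1 kcal/mol apart, and the phenoxy member has the lower barrier.

The propyl member's barrier stands at 38.6 kcal/mol and the phenoxy member's at 38.4 kcal/mol at ωB97M-V/def2-TZVP: 0.2 kcal/mol apart, and so too close to call.

The barriers move by +6.2 kcal/mol for the propyl member and by +7.1 kcal/mol for the phenoxy member between B3LYP-D3(BJ)/def2-SVP and ωB97M-V/def2-TZVP; the gap between the two, counted as the phenoxy member's barrier less the propyl member's, changes from -1.1 kcal/mol to -0.2 kcal/mol, by 0.9 kcal/mol.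

Across 249 counted pairs of 192 reactions in this class, 7.7 kcal/mol is the median size of a barrier's move and 0.7 kcal/mol that of a gap's; eight of ten gaps move by 1.4 kcal/mol or less; 150 of the pairs have a gap that is called at B3LYP-D3(BJ)/def2-SVP: at ωB97M-V/def2-TZVP the order is kept in 126 of these, turned round in none and too close to call in 24; this pair is one of those counted.

For a further pair of this class, what the gap is at B3LYP-D3(BJ)/def2-SVP serves as the estimate at ωB97M-V/def2-TZVP, and 1.4 kcal/mol is what eight of ten keep within; a single barrier is another matter: its median move, 7.7 kcal/mol, is at least twice the gap's, 0.7 kcal/mol; what is counted is how the change of level carries through a pair, not the error of either level.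

With 0.9 kcal/mol, the move of this pair's gap lies within the 1.4 kcal/mol that eight of ten keep; and the order that is called at B3LYP-D3(BJ)/def2-SVP cannot be called at ωB97M-V/def2-TZVP.

How often such an estimate holds was counted on some computed cases of the class; for further cases it may hold less often.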